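The question is how high the barrier of `O=[C:7]1[CH2:8][C@@:6](c2ccccc2)(c2ccoc2)[O:5]1>>O=[C:7]=[CH2:8].c1ccc([C:6](c2ccoc2)=[O:5])cc1` lies and how far that number differs from level to level.

Two bonds have to break, C8-C6 and O5-C7, and no bond forms between atoms that were apart. C8-C7 rises to a double bond, and C6-O5 rises to a double bond. In the reactant, O5, C7, C8 and C6 make up a ring of four atoms; C7 carries the carbonyl oxygen, and C6 carries the phenyl group and the furan ring. On the product side, `[CH2:8]=[C:7]=O` takes up C7 and C8, and `[O:5]=[C:6](c1ccccc1)c1ccoc1` keeps C6 and O5 along with both of those substituents. As drawn, from left to right, this step is a [2+2] cycloreversion of a beta-lactone to a ketene and a carbonyl compound.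

The saddle point and the minima on both sides were optimised at B3LYP-D3(BJ)/def2-SVP in the gas phase, and every other level is a single point on those geometries. Two things are open. What does each other level do to the barrier? And what height does each level give? Barriers are counted from the reactant at its lowest located minimum; unless something else is named they are given in electronic energy, in the gas phase, at B3LYP-D3(BJ)/def2-SVP.

Begin with the dispersion term: at B3LYP-D3(BJ)/def2-SVP, in electronic energy, the D3(BJ) dispersion term moves the barrier, counted from the reactant at its lowest located minimum, by 0.6 kcal/mol, which counts as about the same. Next comes the basis set: going from B3LYP-D3(BJ)/def2-SVP to B3LYP-D3(BJ)/def2-TZVP//B3LYP-D3(BJ)/def2-SVP, in electronic energy in the gas phase, lowers the barrier, counted from the reactant at its lowest located minimum, by 1.6 kcal/mol. Two further levels share another functional, each with its own basis set. For the first of these, going from B3LYP-D3(BJ)/def2-SVP to M06-2X/6-311+G(d,p)//B3LYP-D3(BJ)/def2-SVP, in electronic energy in the gas phase, raises the barrier, counted from the reactant at its lowest located minimum, by 7.5 kcal/mol. For the second, going from B3LYP-D3(BJ)/def2-SVP to M06-2X/def2-TZVP//B3LYP-D3(BJ)/def2-SVP, in electronic energy in the gas phase, raises the barrier, counted from the reactant at its lowest located minimum, by 6.9 kcal/mol. The last level carries a third functional: going from B3LYP-D3(BJ)/def2-SVP to PBE0-D3(BJ)/def2-TZVP//B3LYP-D3(BJ)/def2-SVP, in electronic energy in the gas phase, raises the barrier, counted from the reactant at its lowest located minimum, by 4.4 kcal/mol.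

That leaves the heights themselves, level by level. In the calculation, on the geometries optimised at B3LYP-D3(BJ)/def2-SVP, the saddle point's and those of the minima on both sides, the barrier in electronic energy above the reactant at its lowest located minimum in the gas phase comes to 41.5 kcal/mol at B3LYP-D3(BJ)/def2-SVP, 42.1 kcal/mol at B3LYP/def2-SVP, 39.9 kcal/mol at B3LYP-D3(BJ)/def2-TZVP, 49.0 kcal/mol at M06-2X/6-311+G(d,p), 48.4 kcal/mol at M06-2X/def2-TZVP and 45.9 kcal/mol at PBE0-D3(BJ)/def2-TZVP.

What remains is the energy of the two sides of the step. Set against `O=C1C[C@@](c2ccccc2)(c2ccoc2)O1`, the pair `C=C=O` and `O=C(c1ccccc1)c1ccoc1` comes with a 23.4 kcal/mol reaction energy in electronic energy between the separate, relaxed molecules of the two sides at B3LYP-D3(BJ)/def2-SVP in the gas phase. The same two sides show a 17.3 kcal/mol reaction energy in electronic energy between the separate, relaxed molecules of the two sides at B3LYP/def2-SVP//B3LYP-D3(BJ)/def2-SVP in the gas phase. Next in the order of levels stands a 17.8 kcal/mol reaction energy in electronic energy between the separate, relaxed molecules of the two sides at B3LYP-D3(BJ)/def2-TZVP//B3LYP-D3(BJ)/def2-SVP in the gas phase. Then comes a 24.2 kcal/mol reaction energy in electronic energy between the separate, relaxed molecules of the two sides at M06-2X/6-311+G(d,p)//B3LYP-D3(BJ)/def2-SVP in the gas phase, and beside it a 23.4 kcal/mol reaction energy in electronic energy between the separate, relaxed molecules of the two sides at M06-2X/def2-TZVP//B3LYP-D3(BJ)/def2-SVP in the gas phase. The last level gives a 27.4 kcal/mol reaction energy in electronic energy between the separate, relaxed molecules of the two sides at PBE0-D3(BJ)/def2-TZVP//B3LYP-D3(BJ)/def2-SVP in the gas phase.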